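`Fc1ccccc1[C:1]#[N+:3][S-:6].COC[C:2]#[CH:4]>>COC[c:2]1[s:6][n:3][c:1](-c2ccccc2F)[cH:4]1`

`Fc1ccccc1[C:1]#[N+:3][S-:6].CC[C:2]#[CH:4]>>CC[c:2]1[s:6][n:3][c:1](-c2ccccc2F)[cH:4]1`

The two reactions shown share their class: either one, taken from left to right as drawn, is a 1,3-dipolar cycloaddition of a nitrile sulfide to an alkyne.

The left-hand side of the methoxymethyl member and of the ethyl member holds the same nitrile sulfide: a fluorinated benzene ring, with the fluorine on the ring carbon next to the point of attachment, is joined to C1, C1 is triply bonded to N3, and N3 is bonded to S6. N3 carries a positive formal charge and S6 a negative one. Beside this molecule stands a terminal alkyne: C4 is the end carbon with its hydrogen, it is triply bonded to C2, and C2 carries the side chain. Each right-hand side is one molecule, with a five-membered ring of C1, N3, S6, C2 and C4 and no formal charges. The right-hand side has two bonds that the left-hand side has not: C1-C4 and S6-C2. No bond drawn on the left is gone altogether. C1-N3 is drawn triple on the left and double on the right, and C4-C2 is drawn the same way. The changed group is the side chain on C2: in the methoxymethyl member a methylene carrying an oxygen that carries a methyl, in the ethyl member a methylene carrying a methyl. It stands on C2 on both sides. C2 is an atom whose bonds change, and on the right it is the ring carbon bonded to S6 and C4.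

The four numbers rest on the structures optimised at B3LYP-D3(BJ)/def2-SVP, on which the harmonic frequencies are computed at the same level; either member's reaction energy is a difference between the separate, relaxed molecules of the two sides: right-hand side less left-hand side; neither the level nor the medium changes: each number is a reaction energy at B3LYP-D3(BJ)/def2-SVP in the gas phase; lower means more negative or less positive, and a lower member is named only where the two differ by more than 1.0 kcal/mol; each free energy is that of ideal gases at 1 atm and 298.15 K; two molecules end as one in both reactions: translation and rotation are given up for vibration, a loss of entropy that the free energy counts and the electronic energy does not.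

The methoxymethyl member has a reaction energy of -83.3 kcal/mol in electronic energy, the ethyl member one of -81.2 kcal/mol; the difference comes to 2.1 kcal/mol, and the lower value belongs to the methoxymethyl member.

In free energy, -65.6 kcal/mol is computed as the reaction energy of the methoxymethyl member, -64.5 kcal/mol as that of the ethyl member; the methoxymethyl member's reaction energy is the lower of the two, by 1.1 kcal/mol.

Run the ethyl member's reaction forwards and the methoxymethyl member's backwards, on paper: the energy of that exchange is the ethyl member's reaction energy less the methoxymethyl member's.

The step from electronic energy to free energy changes the reaction energy of the methoxymethyl member by +17.7 kcal/mol and that of the ethyl member by +16.7 kcal/mol: the difference goes from +2.1 kcal/mol to +1.1 kcal/mol, a change of 1.0 kcal/mol.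

Within the class (363 counted pairs from 281 reactions), this change of the kind of energy shifts a reaction energy by 16.9 kcal/mol and the difference within a pair by 0.3 kcal/mol, median sizes; in eight pairs out of ten the difference changes by at most 0.8 kcal/mol; ranking is possible in electronic energy for 186 pairs: in free energy the ranking comes out the same in 170, opposite in none, too close to call in 16; this pair is part of that count.

For a pair of the class that was not counted, the difference in free energy can be put equal to the one in electronic energy, a rule that is off by 0.8 kcal/mol or less eight times out of ten; the lower member stays the lower in 170 of 186 pairs that can be ranked; single reaction energies are shifted at least twice as much, 16.9 kcal/mol against 0.3 kcal/mol in the median; the 0.8 kcal/mol reflects how the differences scatter, not how accurate the harmonic treatment is.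

The rule, applied to this pair, misses by 1.0 kcal/mol, outside the 0.8 kcal/mol allowed; the methoxymethyl member stays the lower member, in electronic energy and in free energy.

How often such an estimate holds was counted on some computed cases of the class; for further cases it may hold less often.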